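`COC(=O)[C:4]1=[C:3](C(F)(F)F)[N:1](C)[C:9](=[O:5])[C:2]1=O>>COC(=O)[C:4](/[C:3](C(F)(F)F)=[N:1]/C)=[C:2]=O.[C-:9]#[O+:5]`

`COC(=O)[C:4]1=[C:3](C2CC2)[N:1](C)[C:9](=[O:5])[C:2]1=[O:6]>>COC(=O)[C:4](/[C:3](C1CC1)=[N:1]/C)=[C:2]=[O:6].[C-:9]#[O+:5]`

One class holds both reactions shown: taken from left to right as drawn, either one is a loss of carbon monoxide from a pyrrole-2,3-dione to an imidoylketene.

The single change between the two structures is the group on C3: a trifluoromethyl group in the trifluoromethyl member, a cyclopropyl group in the cyclopropyl member. On the left-hand side of each reaction stands one molecule, a five-membered ring closed from N1, C3, C4, C2 and C9, in which C9 carries O5 as a carbonyl oxygen and is bonded to N1 and C2. On the right-hand side stand two molecules: the open-chain imidoylketene, which holds the chain N1, C3, C4, C2, and carbon monoxide, made up of C9 and O5. The same bonds change in both members. N1-C9 and C9-C2 are gone, and the ring is open. N1-C3, a single bond on the left-hand side, is a double bond on the right-hand side. C2-C4 also rises to a double bond, within the ketene unit. C4-C3 drops to a single bond. C9-O5, drawn double on the left-hand side, is drawn triple on the right-hand side. The changed group is bonded to C3 on both sides. C3 is itself an atom whose bonds change, as an end of N1-C3 and of C4-C3. C3 carries neither of the two broken bonds; N1, next to C3, is one end of N1-C9.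

The same structures, optimised at B3LYP-D3(BJ)/def2-SVP, are used for both kinds of energy, and the harmonic frequencies come from that level; only the kind of energy changes; level and medium stay B3LYP-D3(BJ)/def2-SVP and the gas phase; one definition serves both members: right-hand side less left-hand side, taken between the separate, relaxed molecules of the two sides; lower means further towards the negative; at 1.0 kcal/mol or less apart, two reaction energies are too close to call; free energy is meant at 298.15 K, with each molecule as an ideal gas at 1 atm; one molecule ends as two in both reactions: translation and rotation are gained at the cost of vibration, a gain of entropy that the free energy counts and the electronic energy does not. In electronic energy, 35.2 kcal/mol is computed as the reaction energy of the trifluoromethyl member, 40.8 kcal/mol as that of the cyclopropyl member; the difference comes to 5.6 kcal/mol, and the lower value belongs to the trifluoromethyl member. The trifluoromethyl member has a reaction energy of 19.2 kcal/mol in free energy, the cyclopropyl member one of 24.6 kcal/mol; the trifluoromethyl member's reaction energy is the lower of the two, by 5.4 kcal/mol. Subtracting the trifluoromethyl member's reaction energy from the cyclopropyl member's gives the energy of a formal exchange: the cyclopropyl member's reaction forwards, the trifluoromethyl member's backwards. The trifluoromethyl member's reaction energy shifts by -16.0 kcal/mol between electronic energy and free energy; the cyclopropyl member's shifts by -16.2 kcal/mol: the difference goes from +5.6 kcal/mol to +5.4 kcal/mol, a change of 0.2 kcal/mol. For this class the count runs over 202 pairs, which draw on 139 reactions: the median sizes are 16.5 kcal/mol for the shift of a reaction energy and 0.4 kcal/mol for the change of a difference; in eight pairs out of ten the change stays at 0.8 kcal/mol or less; for the 150 pairs that can be ranked in electronic energy, the ranking in free energy is the same in 144, reversed in none and too close to call in 6; that count includes this pair. In the case of one more pair from this class, the difference in electronic energy is kept as the estimate in free energy, with 0.8 kcal/mol either way covering eight cases out of ten; of the 150 ranked pairs the ranking survives in 144; single reaction energies are shifted at least twice as much, 16.5 kcal/mol against 0.4 kcal/mol in the median; the 0.8 kcal/mol reflects how the differences scatter, not how accurate the harmonic treatment is. Held against that rule, this pair's difference changes by 0.2 kcal/mol, within the rule's 0.8 kcal/mol; the ranking is the same both times: the trifluoromethyl member lies lower in electronic energy and in free energy.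

How often such an estimate holds was counted on some computed cases of the class; for further cases it may hold less often.

B3LYP-D3(BJ)/def2-SVP puts the electronic reaction energies too high: on the same geometries ωB97M-V/def2-TZVP gives +24.4 kcal/mol for the trifluoromethyl member and +30.1 kcal/mol for the cyclopropyl member.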